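We start with what sits on the reacting atoms in `C[C:2]([CH3:10])=[CH:6][N-:8][N+:1]#[C:7]c1cc(F)cc(F)c1>>C[C:2](=[CH2:10])/[CH:6]=[N:8]\[N:1]=[CH:7]\c1cc(F)cc(F)c1`. On the left, C7 carries a phenyl ring with two fluorine atoms and stands in a triple bond to N1, which bears the positive charge. N8 bears the negative charge and is joined to C6. C6 stands in a double bond to C2, and C2 carries two methyl groups, one of them C10 with H10 on it. Reading across the arrow, H10-C10 breaks and H10-C7 forms. C10-C2 rises to a double bond, C6-N8 rises to a double bond, N1-C7 drops to a double bond, and C2-C6 drops to a single bond.

As drawn, from left to right, this step is a [1,6] shift of hydrogen from a methyl group, cis to the dipole on the far carbon of the vinyl group, to the nitrile carbon of an N-vinyl nitrile imine, giving an azine. This shift is one of two rival steps of this nitrile imine, and this calculation does not show it to beat the other, ring closure to a 4H-pyrazole.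

Now we want the height of the saddle point for this shift on the board. One saddle point can carry several numbers, all correct. Which kind of energy do we quote, and from which starting point do we count?

A convention comes first: the setting, unless another is named: electronic energy, ωB97M-V/def2-TZVP//B3LYP-D3(BJ)/def2-SVP, the gas phase, with a barrier measured from the reactant at its lowest located minimum. We begin with the bare electronic energy, and for it the calculation gives a barrier of 25.4 kcal/mol in electronic energy above the reactant at its lowest located minimum at ωB97M-V/def2-TZVP//B3LYP-D3(BJ)/def2-SVP in the gas phase.

Then we go down the board one kind of energy at a time. Taking zero-point energy on board, we write a barrier of 23.0 kcal/mol in electronic energy with zero-point energy above the reactant at its lowest located minimum at ωB97M-V/def2-TZVP//B3LYP-D3(BJ)/def2-SVP in the gas phase. For enthalpy the next line has a barrier of 22.0 kcal/mol in enthalpy above the reactant at its lowest located minimum at ωB97M-V/def2-TZVP//B3LYP-D3(BJ)/def2-SVP in the gas phase. Free energy comes next, and the harmonic treatment gives us a barrier of 25.1 kcal/mol in free energy (harmonic, 1 atm) above the reactant at its lowest located minimum at ωB97M-V/def2-TZVP//B3LYP-D3(BJ)/def2-SVP in the gas phase.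

The treatment of low modes after Grimme places the entropy of each vibration between that of a harmonic oscillator and that of a free rotor, closer to the rotor the softer the vibration, while zero-point energy and enthalpy stay harmonic. That treatment leaves us with a barrier of 24.4 kcal/mol in free energy (low modes after Grimme, 1 atm) above the reactant at its lowest located minimum at ωB97M-V/def2-TZVP//B3LYP-D3(BJ)/def2-SVP in the gas phase.

The standard state comes last on this list. With the harmonic treatment we now write a barrier of 25.1 kcal/mol in free energy (harmonic, 1 M) above the reactant at its lowest located minimum at ωB97M-V/def2-TZVP//B3LYP-D3(BJ)/def2-SVP in the gas phase. With the low modes after Grimme the entry is a barrier of 24.4 kcal/mol in free energy (low modes after Grimme, 1 M) above the reactant at its lowest located minimum at ωB97M-V/def2-TZVP//B3LYP-D3(BJ)/def2-SVP in the gas phase.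

From where have we been counting? There is one reactant here and no partner, and every line so far starts from its lowest minimum. The minimum at the reactant end of the path is a starting point of its own, and from there the calculation has a barrier of 22.0 kcal/mol in electronic energy above the minimum at the reactant end of the path at ωB97M-V/def2-TZVP//B3LYP-D3(BJ)/def2-SVP in the gas phase.

Where does the step lead? It leads to the azine `C=C(C)/C=N\N=C\c1cc(F)cc(F)c1`. The calculation shows a -24.2 kcal/mol reaction energy in electronic energy between the minima at the two ends of the path at B3LYP-D3(BJ)/def2-SVP in the gas phase. We note a -30.8 kcal/mol reaction energy in electronic energy between the minima at the two ends of the path at ωB97M-V/def2-TZVP//B3LYP-D3(BJ)/def2-SVP in the gas phase.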